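`COC(=O)C[C:8]#[N+:3][S-:9].CS[CH:2]=[CH2:7]`

What happens to the step between `COC(=O)CC#[N+][S-]` and its alkene partner when the methylthio group on C2 is exchanged for an ethylthio group?

Start from the structures as drawn. In `COC(=O)C[C:8]#[N+:3][S-:9].CS[CH:2]=[CH2:7]>>COC(=O)C[C:8]1=[N:3][S:9][CH2:7][C@@H:2]1SC`, C8 carries the methylene group with the ester and is bonded to N3, and N3 is bonded to S9. C2 carries the sulfur group, and C7 is the methylene end of the double bond. C8-C2 forms and S9-C7 forms, so a ring closes, and C2-C7 drops to a single bond. The group that varies stands directly on C2, an atom that gains a bond: `[CH2:7]=[CH:2]SC` is the methylthio partner and `[CH2:7]=[CH:2]SCC` the ethylthio partner. How does the barrier respond to this change? What happens at the transition state to C8-C2, the new bond at the atom bearing the group, and to S9-C7, the new bond at the other end of the alkene? Where does the step end in each member?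

The barrier is the place to begin. What follows is electronic energy at ωB97M-V/def2-TZVP on geometries from B3LYP-D3(BJ)/def2-SVP in the gas phase wherever nothing else is named, with each barrier counted from the separated molecules. In the calculation, going from the methylthio member to the ethylthio member lowers the barrier in electronic energy above the separated molecules at ωB97M-V/def2-TZVP//B3LYP-D3(BJ)/def2-SVP in the gas phase by 1.2 kcal/mol, from 9.2 kcal/mol to 8.0 kcal/mol.

Now the transition states, taken one bond at a time. Bond orders are Wiberg bond orders in the IAO basis and charges are IAO charges, at B3LYP-D3(BJ)/def2-SVP. The group sits on C2, and the bond to ask about is C8-C2. C8-C2 at the transition state of the methylthio member, 2.26 Å, is longer than that bond at the transition state of the ethylthio member, 2.20 Å. The other new bond is S9-C7, and the charges on the four carbon and sulfur atoms that gain bonds belong beside it. The two members are about the same in the S9-C7 distance, the charge on C8, the charge on S9, the charge on C2 and the charge on C7, all at the transition state. How evenly do the new bonds grow in the methylthio member? At the transition state of the methylthio member, S9-C7 and C8-C2 are about equally far along. And where on the path does the saddle point lie? The transition state is early in both members.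

The step ends in the ring compounds `COC(=O)C[C:8]1=[N:3][S:9][CH2:7][C@@H:2]1SC` and `CCS[C@H:2]1[CH2:7][S:9][N:3]=[C:8]1CC(=O)OC`, with C8 doubly bonded to N3 and S9 bonded to C7. The reaction energy in electronic energy between the separate, relaxed molecules of the two sides at ωB97M-V/def2-TZVP//B3LYP-D3(BJ)/def2-SVP in the gas phase for the methylthio member, -54.7 kcal/mol, and that for the ethylthio member, -54.7 kcal/mol, are about the same.

How far does the effect on the barrier hang on the method? The barrier in electronic energy above the separated molecules at B3LYP-D3(BJ)/def2-SVP in the gas phase for the ethylthio member, 1.5 kcal/mol, is lower than that for the methylthio member, 3.4 kcal/mol.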